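Take the bonds that have to be made and broken in `C[C:5]1=[CH:6][CH2:1][CH2:11][CH:10]=[C:7]1C=O.O=C1OC(=O)[CH:3]=[CH:12]1>>C[c:5]1[cH:6][cH:1][cH:11][cH:10][c:7]1C=O.O=C1OC(=O)[CH2:3][CH2:12]1`. H1-C1 and C11-H11 break, while H1-C12 and H11-C3 form. Where do these atoms sit? C1 and C11 are neighbours in the six-membered ring of `C[C:5]1=[CH:6][CH2:1][CH2:11][CH:10]=[C:7]1C=O`, and C3 and C12 are the two ends of the carbon-carbon double bond in `O=C1[CH:12]=[CH:3]C(=O)O1`. So H1 passes to C12 and H11 passes to C3, and C12-C3 drops to a single bond. The six-membered ring ends up in `Cc1ccccc1C=O`, and the five-membered ring ends up in `O=C1CCC(=O)O1`.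

The step drawn here, read from left to right, is a transfer of two hydrogens from a dihydroarene to an alkene, drawn as one step.

Where do the structures come from? The saddle point and the minima on both sides were optimised at B3LYP-D3(BJ)/def2-SVP in the gas phase, and each other level you meet today is a single point on those geometries. That leaves you two questions. How high is the barrier, and how far does its number differ from level to level?

Unless the sentence names something else, read every energy as electronic energy at B3LYP-D3(BJ)/def2-SVP in the gas phase and every barrier as measured from the separated molecules.

Start with the level of the geometries, where the calculation has a 17.2 kcal/mol barrier in electronic energy above the separated molecules at B3LYP-D3(BJ)/def2-SVP in the gas phase. Now for the single points. The opening one comes out with a 21.9 kcal/mol barrier in electronic energy above the separated molecules at B3LYP-D3(BJ)/def2-TZVP//B3LYP-D3(BJ)/def2-SVP in the gas phase. What does a change of name on the level bring? Here you read a 28.0 kcal/mol barrier in electronic energy above the separated molecules at M06-2X/def2-TZVP//B3LYP-D3(BJ)/def2-SVP in the gas phase. The remaining single point carries an 18.2 kcal/mol barrier in electronic energy above the separated molecules at PBE0-D3(BJ)/def2-TZVP//B3LYP-D3(BJ)/def2-SVP in the gas phase.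

What about the far end of the path, with both products relaxed and apart? The geometries' own level has a -38.6 kcal/mol reaction energy in electronic energy between the separate, relaxed molecules of the two sides at B3LYP-D3(BJ)/def2-SVP in the gas phase. The single points, in the same order, begin with a -37.8 kcal/mol reaction energy in electronic energy between the separate, relaxed molecules of the two sides at B3LYP-D3(BJ)/def2-TZVP//B3LYP-D3(BJ)/def2-SVP in the gas phase. Next stands a -37.6 kcal/mol reaction energy in electronic energy between the separate, relaxed molecules of the two sides at M06-2X/def2-TZVP//B3LYP-D3(BJ)/def2-SVP in the gas phase. The calculation closes this series with a -38.2 kcal/mol reaction energy in electronic energy between the separate, relaxed molecules of the two sides at PBE0-D3(BJ)/def2-TZVP//B3LYP-D3(BJ)/def2-SVP in the gas phase.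

Back to the barrier: how large is each shift against the level of the geometries? Keep the same order of levels. Going from B3LYP-D3(BJ)/def2-SVP to B3LYP-D3(BJ)/def2-TZVP//B3LYP-D3(BJ)/def2-SVP, in electronic energy in the gas phase, raises the barrier, counted from the separated molecules, by 4.7 kcal/mol. Going from B3LYP-D3(BJ)/def2-SVP to M06-2X/def2-TZVP//B3LYP-D3(BJ)/def2-SVP, in electronic energy in the gas phase, raises the barrier, counted from the separated molecules, by 10.8 kcal/mol.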